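`C[C:7]([O:9][C@H:8](c1ccccc1F)[CH:2]=[CH2:5])=[CH2:3]`

The oxygen O9 joins two carbons. C7 carries a methyl group and the methylene end C3, and C8 carries a phenyl ring with an ortho fluorine and the vinyl group made of C2 and C5. The reaction as drawn is `C[C:7]([O:9][C@H:8](c1ccccc1F)[CH:2]=[CH2:5])=[CH2:3]>>C[C:7](=[O:9])[CH2:3][CH2:5]/[CH:2]=[CH:8]/c1ccccc1F`. As drawn, from left to right, this step is a Claisen-type [3,3]-sigmatropic rearrangement of an allyl vinyl or allyl aryl ether, sulfide or amine.

Which bonds change? C3-C5 forms and O9-C8 breaks. C7-O9 rises to a double bond and C8-C2 rises to a double bond, while C3-C7 drops to a single bond and C2-C5 drops to a single bond. The product is a methyl ketone whose alkene carries the aryl ring.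

How high should the barrier be? The forecaster reasoned that the methyl group on C7 would support the developing carbonyl. It reasoned that the aryl ring on C8 would matter more, since conjugation should stabilise the breaking benzylic bond and the new double bond at C8. The ortho fluorine was expected to change little. From these effects one would expect a barrier under that of the unsubstituted allyl vinyl ether.

How much energy should the step release? The forecaster argued that exchanging a carbon-oxygen single bond and a carbon-carbon double bond for a carbonyl and a carbon-carbon single bond would supply the main driving force. It expected extra stabilisation from a trans disubstituted alkene in conjugation with the ring. The ketone should gain a little from its methyl group. The forecaster concluded that the step would be exothermic.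

What does the calculation say of the climb? First the terms: unless something else is named, an energy here is an electronic energy at ωB97M-V/def2-TZVP on geometries from B3LYP-D3(BJ)/def2-SVP in the gas phase and a barrier is counted from the reactant at its lowest located minimum. At the saddle point the reacting atoms form a ring of six atoms in a chair. The step faces a 29.9 kcal/mol barrier at ωB97M-V/def2-TZVP//B3LYP-D3(BJ)/def2-SVP in the gas phase, in electronic energy, above the reactant at its lowest located minimum. The blind forecast of 27.0 kcal/mol for the barrier in electronic energy above the reactant at its lowest located minimum at ωB97M-V/def2-TZVP//B3LYP-D3(BJ)/def2-SVP in the gas phase proved 2.9 kcal/mol too low.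

What happens to that climb when the method changes and the geometries stay? With the saddle point and the minima on both sides kept as optimised at B3LYP-D3(BJ)/def2-SVP, the barrier in electronic energy above the reactant at its lowest located minimum in the gas phase comes to 23.6 kcal/mol at B3LYP-D3(BJ)/def2-SVP, 22.2 kcal/mol at B3LYP-D3(BJ)/6-31G(d), 25.0 kcal/mol at PBE0-D3(BJ)/def2-TZVP, 31.2 kcal/mol at ωB97X-D/def2-SVP and 29.9 kcal/mol at ωB97M-V/def2-TZVP. Set against the geometry's own level, going from B3LYP-D3(BJ)/def2-SVP to B3LYP-D3(BJ)/6-31G(d)//B3LYP-D3(BJ)/def2-SVP, in electronic energy in the gas phase, lowers the barrier, counted from the reactant at its lowest located minimum, by 1.4 kcal/mol. Next, going from B3LYP-D3(BJ)/def2-SVP to PBE0-D3(BJ)/def2-TZVP//B3LYP-D3(BJ)/def2-SVP, in electronic energy in the gas phase, raises the barrier, counted from the reactant at its lowest located minimum, by 1.4 kcal/mol. Finally, going from B3LYP-D3(BJ)/def2-SVP to ωB97X-D/def2-SVP//B3LYP-D3(BJ)/def2-SVP, in electronic energy in the gas phase, raises the barrier, counted from the reactant at its lowest located minimum, by 7.6 kcal/mol.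

Where does the step lead? The path closes with a reaction energy of -25.2 kcal/mol at B3LYP-D3(BJ)/def2-SVP in the gas phase, in electronic energy, between the minima at the two ends of the path. The calculation also has a reaction energy of -24.2 kcal/mol at ωB97M-V/def2-TZVP//B3LYP-D3(BJ)/def2-SVP in the gas phase, in electronic energy, between the minima at the two ends of the path. Its last figure is a reaction energy of -21.3 kcal/mol at ωB97M-V/def2-TZVP//B3LYP-D3(BJ)/def2-SVP in the gas phase, in electronic energy, between the reactant and the product, each at its lowest located minimum. The blind forecast of -24.0 kcal/mol for the reaction energy in electronic energy between the reactant and the product, each at its lowest located minimum at ωB97M-V/def2-TZVP//B3LYP-D3(BJ)/def2-SVP in the gas phase proved 2.7 kcal/mol too low.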